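`C1CC1[C@H:1]1[CH:3]=[N:9][CH2:2]1`

A cyclopropyl group sits on C1 of `C1CC1[C@H:1]1[CH:3]=[N:9][CH2:2]1`, and one hydrogen completes the substitution of that carbon, the sole stereogenic centre of the molecule as drawn. The molecule is built on a four-membered ring of three carbons and one nitrogen, and the cyclopropyl group is the only substituent on that ring apart from hydrogen. The two carbon neighbours of the substituted ring carbon differ: C2 is a methylene carbon bonded to N9, and C3 bears one hydrogen and is bonded to N9 through the double bond of the ring. N9 carries no substituent. In the reaction, C1-C2 breaks, and the ring opens between the substituted carbon and the methylene carbon. C1-C3 rises to a double bond, N9-C2 rises to a double bond, and C3-N9 drops to a single bond. The product, `C1CC1/[CH:1]=[CH:3]/[N:9]=[CH2:2]`, is an open-chain azadiene whose backbone runs C1, C3, N9, C2 in that order, with a double bond at each end of the chain. The cyclopropyl group stays on C1, which now keeps its one hydrogen as an alkene carbon, and the three-membered ring is drawn unchanged on both sides of the reaction. C3 keeps its hydrogen and links the alkene unit to N9. C2 ends as a terminal methylene group on nitrogen, with both of its hydrogens in place. The stereogenic centre at C1 is gone in the product, and the alkene unit between C1 and C3 is drawn in the (E) form, with the cyclopropyl group and N9 as the groups across it. As drawn, this reaction is a four-electron ring opening of a 1-azetine; a card of that class is counted over 34 such reactions that we have computed ourselves, each with a path that joins its two ends; all of them are computed here along the path that forms the new stereogenic double bond in the (E) form, and start from a 2-phenyl-1-azetine with a group at position 4 or a 1-azetine with a group at position 3. At ωB97M-V/def2-TZVP//B3LYP-D3(BJ)/def2-SVP in the gas phase, all energies are electronic; a barrier counts from the minimum at the reactant end of the path. The card's barriers have a median of 33.6 kcal/mol; eight of ten lie between 27.8 kcal/mol and 36.4 kcal/mol. Tried on its own members, each left out in turn, the median of the others misses the calculated barrier by 2.9 kcal/mol on the mean; 41% of these estimates lie within two kcal/mol. This reaction's own estimate, made without it, is 33.4 kcal/mol. Its calculated barrier is 33.8 kcal/mol. This barrier lies inside the span in which eight of ten of the card's barriers lie. At 0.4 kcal/mol too low, the estimate's miss is smaller than the card's mean error of 2.9 kcal/mol. At the saddle point, C1-C2 measures 2.08 Å to 2.12 Å in eight of ten of the card's reactions, 2.10 Å by the card's estimate and 2.11 Å in the calculation. The saddle point is central, judged by how far the bond changes have come.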